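`CO[C@H:2]1[CH2:1][C:6](c2ccccc2)=[N:3]1`

Start with what the drawing shows. A methoxy group sits on C2, the ring carbon that also carries one hydrogen and is bonded to both C1 and N3. A phenyl group sits on C6, which has the ring's carbon-nitrogen double bond to N3. Between C2 and C6 lies C1, a methylene carbon with no substituent. The ring has four atoms.

The reaction as drawn is `CO[C@H:2]1[CH2:1][C:6](c2ccccc2)=[N:3]1>>CO/[CH:2]=[N:3]\[C:6](c1ccccc1)=[CH2:1]`. The step drawn here, read from left to right, is a four-electron ring opening of a 1-azetine.

Comparing the two sides, C1-C2 breaks. C1-C6 rises to a double bond. N3-C2 rises to a double bond. C6-N3 drops to a single bond. On the right side the methoxy group is still on C2 and the phenyl group is still on C6, N3 links those two carbons, and C1 has become a methylene end on C6. Four bonds change, all of them in the ring. One of them is cut, and the other three change their order. Neither the bonds of the methoxy group nor those of the phenyl group stand among the changing bonds. What remains open is how the energy runs as these four bonds change.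

For the energies, barriers are counted from the minimum at the reactant end of the path; unless something else is named they are given in electronic energy, in the gas phase, at B3LYP-D3(BJ)/def2-SVP. For the bonds, bond orders are Wiberg bond orders in the IAO basis.

The bond to watch is C1-C2, the ring bond between the methylene carbon and the carbon bearing the methoxy group. At 1% of the stretch of the path in which the bonds change the electronic energy at B3LYP-D3(BJ)/def2-SVP in the gas phase is 12.5 kcal/mol above the minimum at the reactant end of the path, with C1-C2 at 1.73 Å (bond order 0.90).

Where does the transition state lie? The transition state comes at 47% of the stretch of the path in which the bonds change. Judged by how far the bond changes have come, the transition state is central. And how far has C1-C2 come at that spot? C1-C2 reaches half of its change at 47% of the stretch of the path in which the bonds change.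

How high is the top of the climb? The calculation finds a barrier in electronic energy above the minimum at the reactant end of the path at B3LYP-D3(BJ)/def2-SVP in the gas phase that comes to 33.1 kcal/mol. Beside it stands a barrier in electronic energy above the minimum at the reactant end of the path at ωB97M-V/def2-TZVP//B3LYP-D3(BJ)/def2-SVP in the gas phase that comes to 37.1 kcal/mol.

How many stages does the path pass through between the ring and the open chain? The path has a single stage.

Further along, the atoms to look at are again C1 and C2. At 95% of the stretch of the path in which the bonds change the electronic energy at B3LYP-D3(BJ)/def2-SVP in the gas phase is 12.3 kcal/mol above the minimum at the reactant end of the path, with C1-C2 at 2.54 Å (bond order 0.08). At 95% of that stretch the path is not yet at its end: the energy there lies 21.6 kcal/mol above the minimum at the product end of the path. Overall the step has a reaction energy in electronic energy between the minima at the two ends of the path at B3LYP-D3(BJ)/def2-SVP in the gas phase that comes to -9.3 kcal/mol.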